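The problem as set: for the step `[H]/N=C\[NH:2][C:1](=O)[CH3:5]>>[CH4:5].[H]/N=C\[N:2]=[C:1]=O`, how high is the barrier above the reactant, and where between the two sides does the transition state stand? The answer is wanted in the following convention. The energies are electronic energies at B3LYP-D3/TZVP in the gas phase, each side as the set optimised it, each molecule on its own: the energies and the saddle point come from the RGD1 data set, which assigned the saddle point to this reaction with a trained classifier and reports no path followed from it at a DFT level. Ours are the bond orders (Wiberg, IAO basis) and the IAO charges, at B3LYP-D3(BJ)/def2-SVP on the set's geometries.

What has to be known at the start is which bonds change. In the reactant H2 is bonded to N2, and the methyl carbon C5 is bonded to the carbonyl carbon C1. In the products the former H2 is bonded to C5, giving methane. C5-H2 forms, N2-H2 breaks, C5-C1 breaks, and N2-C1 rises to a double bond. The reacting atoms N2, C1, C5 and H2 make a ring of four atoms at the transition state.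

What would one expect from the structures alone? The forecaster reasoned that a methyl carbon is a poor leaving group with no lone pair to receive the hydrogen. It reasoned that the tight ring and the unstabilised departing carbon should make the barrier very high. The forecaster thought that the substituent on nitrogen would ease the cost somewhat by making the hydrogen more acidic. For the geometry, the forecaster argued that the carbon-carbon bond should stretch considerably before the methyl carbon could accept the hydrogen. It expected the hydrogen to sit closer to nitrogen than to carbon.

How high, then? The optimised saddle point stands at a barrier of 82.9 kcal/mol above the reactant. The blind forecast of 85.0 kcal/mol for the barrier was 2.1 kcal/mol too high. What does the other side cost? The calculation finds a reaction energy of 13.3 kcal/mol. The way back meets a reverse barrier above the separate products that comes to 69.6 kcal/mol.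

Where do the atoms of the ring sit? The saddle point has lengths of 1.35 Å for C5-H2 and 1.36 Å for N2-H2 and 1.93 Å for C5-C1 at the transition state. On the new bond to carbon, the forecast of 1.50 Å for C5-H2 was 0.15 Å too long, which counts as a hit. For the bond to nitrogen: the forecast of 1.30 Å for N2-H2 was 0.06 Å too short, which counts as a hit.

How far has each bond changed? By the bond orders, C5-H2 has made 37% of its change in bond order, N2-H2 has made 61% of its change in bond order, and C5-C1 has made 53% of its change in bond order. On the hydrogen's two bonds: N2-H2 is further along than C5-H2 at the transition state. Over the set, the three forming and breaking bonds have made 50% of their change in bond order on average at the transition state.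

In short: a barrier of 82.9 kcal/mol above the reactant at B3LYP-D3/TZVP; a central transition state.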